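Let us put the step on the board and read it slowly: `C=C(C)[C@@H]1CC[C@@]([C@H](C(=C)COC(=O)c2c(cccc2)O)C1)(C)[CH:3]=[CH2:1].Fc1ccc(cc1)[C:5]#[N+:7][O-:6]>>c1(c(cccc1)C(=O)OCC([C@@H]1C[C@@H](CC[C@]1([C@H:3]1[O:6][N:7]=[C:5](c2ccc(F)cc2)[CH2:1]1)C)C(=C)C)=C)O`.

The forecaster reasoned that the alkene was monosubstituted and unactivated, with no strong polar driving force to help it. Read left to right, the step is a cycloaddition of a nitrile oxide to a terminal alkene. The forecaster was given the drawings, the bonds that change, the method and the questions, but no number.

The forecaster expected the cost to lie mainly in bending the linear dipole and distorting the alkene. The forecaster judged that C3 resembled a neopentyl-type alkene carbon, with a quaternary ring carbon right beside it. It argued that this neighbour would add a small cost near the forming carbon-oxygen bond. It reasoned that the partners would attract each other before reaction in the gas phase. The forecaster expected some of that attraction to be lost at the organised transition state, and that this would push the barrier up. The forecaster concluded that these costs would fix its figure for the barrier.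

Then come the two new bonds. The forecaster reasoned that C1-C5 should be the shorter of the pair at the saddle point, because that bond joined the unhindered terminal carbon to the dipole carbon. C3-O6 was expected to stand further out, since carbon-oxygen bonding was thought to develop late in this family and the neighbour at C3 should hold the oxygen off.

Now we turn to the calculation. Coordinates and energies come from OrbMol v2 (a neural network potential). The potential stands in for ωB97M-V with def2-TZVPD. A small network trained on like steps at the potential's target DFT level corrected geometries and energies alike. The measure is gas-phase electronic energy, from the partners' complex.

How high is the step? The calculation returns an activation barrier of 24.1 kcal/mol. The blind guess of 16.0 kcal/mol for the barrier lay 8.1 kcal/mol too low. For the step as a whole we write down a -41.5 kcal/mol reaction energy between the two end minima. The start is one located arrangement of the partners, in one conformer, which need not be the lowest.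

Next we look at the structures. In the product O6 sits on C3, and C5 bears the fluorophenyl ring and is bonded to C1. There we read C1-C5 at 1.50 Å at the path's end and C3-O6 at 1.45 Å in the path's last minimum.

Charges and Wiberg bond orders are those of GFN2-xTB. We move to the saddle point. In the dipole we find a bond order of 2.06 for C5-N7 at the saddle point and a bond order of 1.38 for N7-O6. The alkene shows a bond order of 1.70 for C1-C3.

The new carbon-carbon bond has a bond order of 0.26 for C1-C5. Its distance gives C1-C5 at 2.18 Å in the transition structure, and the guess of 2.21 Å for C1-C5 lay 0.03 Å too long.

The new carbon-oxygen bond has a bond order of 0.17 for C3-O6. The optimised structure puts C3-O6 at 2.34 Å at the transition state. On this bond, the forecast of 2.40 Å for C3-O6 lay 0.06 Å too long.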